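How high is the barrier when a ruthenium catalyst reduces this ketone? Here is the step, the bicyclic ketone with its ruthenium catalyst going to the alcohol and the spent amido complex: `Clc1ncnc2c1ncn2[C@H]1C[C@H]2C[C@@H]1C[C:2]2=[O:6].[RuH:1]1<-2<-3<-4<-5<-6(<-[NH2:5]CC[N]1S(=O)(=O)c1ccc(C)cc1)<-[cH]1[cH]6[cH]5[cH]2[cH]4[cH]13>>Clc1ncnc2c1ncn2[C@H]1C[C@H]2C[C@@H]1C[C@H:2]2[OH:6].[Ru:1]1<-2<-3<-4<-5<-6(<-[cH]7[cH]2[cH]6[cH]5[cH]4[cH]73)[N](CC[NH:5]1)S(c1ccc(C)cc1)(=O)=O`

The step is a transfer of two hydrogens, one from ruthenium and one from nitrogen, to a carbonyl group. As the drawing has it, C2-H1 and O6-H5 form, and Ru1-H1 and N5-H5 break. The energies and structures were taken from a neural network potential, OrbMol v2. An arrow shows a ligand atom that lends electrons to the metal, and neighbouring carbons with arrows are held side-on as one unit. In the starting complex Ru1 bears benzene and a tosylated ethylenediamine. The metal also holds H1, and the amine nitrogen N5 on Ru1 carries H5. The ketone C2-O6 lies in a norbornane frame, which carries a chloropurine through a ring nitrogen. At the start and at the end the two molecules lie together as a single complex.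

The forecaster had the drawing, the kind of step, the method and a note on the starting form, and no number. The forecaster judged the hydride on Ru1 to be rich in electrons, with benzene and the sulfonamide nitrogen feeding the metal, and it took the amine N5 for a mild acid through H5. It reasoned that the ketone first settled above this pair with O6 hydrogen-bonded to H5, which made that pre-organised complex the likely starting minimum. It expected one concerted but uneven transfer, with H1 reaching C2 first and O6, as it gained charge, drawing H5 off N5 late. It weighed the electron-withdrawing tosyl group and the hindered face of the bridged frame against the strained, electrophilic carbonyl carbon, and it judged the barrier low. It reasoned that the gain from reducing the carbonyl was almost cancelled by the cost of stripping the metal and the nitrogen, and that the hydrogen bond from the new alcohol to the amido nitrogen, with some strain relief, left the step slightly uphill. For the saddle point it expected only a moderate stretch of Ru1-H1, with C2-H1 still long.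

OrbMol v2 aims to copy ωB97M-V/def2-TZVPD, and a small network taught at that level on similar steps corrected its electronic energies. Electronic energies hold no zero-point energy, and a hydrogen moves in this step. Numbers mean gas-phase electronic energy, measured from the first minimum. The path climbs to a saddle point 15.9 kcal/mol above the start. The start is one located arrangement of the partners, in one conformer, which need not be the lowest. For the barrier the forecast came to 9.0 kcal/mol, 6.9 kcal/mol too low. Counted from the start, the final form is 5.8 kcal/mol higher. That leaves a return barrier of 10.1 kcal/mol. The guess for the end minus the start, 2.0 kcal/mol, lay 3.8 kcal/mol too low.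

Next comes the geometry. Ru1-H1 is 1.90 Å at the top, and at the top C2-H1 comes to 1.22 Å. For Ru1-H1 at the saddle point the forecast stood at 1.72 Å, 0.18 Å too short, and the guess for C2-H1 in the transition structure, 1.58 Å, proved 0.36 Å too long. N5-H5 is 1.18 Å at the top, and at the top O6-H5 stands at 1.32 Å. At the top O6-C2 is 1.32 Å, and Ru1-N5 reads 2.08 Å at the top. At the top the angle Ru1-H1-C2 comes to 149°, and at the top the angle N5-H5-O6 comes to 167°. At the saddle point the hydride lies nearer to carbon than to the metal but still bridges both, and the proton is on the move. No bond lengths are given for the start and the end, as too few were checked. A stop on the way, at an ion pair in which only the hydride has moved, is not ruled out by this method, and it would mean a second saddle point.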